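In `COC/[CH:4]=[CH:9]/[C:3](C)(C)[O:1][C:5](C(F)(F)F)=[NH:7]>>COC[C@@H:4]([CH:9]=[C:3](C)C)[NH:7][C:5](C(F)(F)F)=[O:1]`, C3 on the left carries two methyl groups beside O1, C4 carries a methoxymethyl group, and C5 carries a trifluoromethyl group between O1 and N7. The double bond C4-C9 stands next to C3, and a second double bond joins C5 to N7. The step drawn here, read from left to right, is a [3,3]-sigmatropic rearrangement of an allylic imidate to an amide (the Overman type). Across the arrow, N7-C4 forms and O1-C3 breaks. C5-O1 rises to a double bond and C3-C9 rises to a double bond, while N7-C5 drops to a single bond and C9-C4 drops to a single bond. At the transition state the reacting atoms form a ring of six atoms, in a chair.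

The forecaster reasoned that the breaking bond at the tertiary centre C3 should be weak and that C3 should stabilise developing positive character. It reasoned that the electron-poor imidate should ease the shift further. The forecaster expected a concerted barrier made somewhat easier by these two features. The forecaster judged the exchange of an imidate for an amide to be strongly favourable. It reasoned that the new trisubstituted alkene would add further stabilisation. The forecaster concluded that the step should be clearly exothermic.

For the energies that follow, unless the sentence names something else, read every energy as electronic energy at ωB97M-V/def2-TZVP on geometries from B3LYP-D3(BJ)/def2-SVP in the gas phase and every barrier as measured from the reactant at its lowest located minimum. The calculation finds a barrier that comes to 32.3 kcal/mol above the reactant at its lowest located minimum, in electronic energy at ωB97M-V/def2-TZVP//B3LYP-D3(BJ)/def2-SVP in the gas phase. The blind forecast of 26.0 kcal/mol for the barrier in electronic energy above the reactant at its lowest located minimum at ωB97M-V/def2-TZVP//B3LYP-D3(BJ)/def2-SVP in the gas phase came out 6.3 kcal/mol too low. The count can also start from the minimum at the reactant end of the path. Counted that way, the step has a barrier that comes to 32.0 kcal/mol above the minimum at the reactant end of the path, in electronic energy at ωB97M-V/def2-TZVP//B3LYP-D3(BJ)/def2-SVP in the gas phase.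

The next thing to vary is the level of theory. Keeping the structures of the saddle point and of the minima on both sides as B3LYP-D3(BJ)/def2-SVP gave them, the barrier in electronic energy above the reactant at its lowest located minimum in the gas phase is 26.6 kcal/mol at B3LYP-D3(BJ)/def2-SVP, 25.1 kcal/mol at B3LYP-D3(BJ)/6-31G(d), 31.2 kcal/mol at PBE0-D3(BJ)/def2-SVP and 32.3 kcal/mol at ωB97M-V/def2-TZVP. Two shifts can be read against the level that supplied the geometries. Set against B3LYP-D3(BJ)/def2-SVP, B3LYP-D3(BJ)/6-31G(d)//B3LYP-D3(BJ)/def2-SVP lowers the barrier, counted from the reactant at its lowest located minimum, by 1.5 kcal/mol; both barriers are in electronic energy in the gas phase. On the other side, set against B3LYP-D3(BJ)/def2-SVP, PBE0-D3(BJ)/def2-SVP//B3LYP-D3(BJ)/def2-SVP raises the barrier, counted from the reactant at its lowest located minimum, by 4.6 kcal/mol; both barriers are in electronic energy in the gas phase.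

What remains is where the step leads. The step has a reaction energy that comes to -19.4 kcal/mol between the reactant and the product, each at its lowest located minimum, in electronic energy at ωB97M-V/def2-TZVP//B3LYP-D3(BJ)/def2-SVP in the gas phase. As to the energy of the whole step, the blind forecast of -18.0 kcal/mol for the reaction energy in electronic energy between the reactant and the product, each at its lowest located minimum at ωB97M-V/def2-TZVP//B3LYP-D3(BJ)/def2-SVP in the gas phase came out 1.4 kcal/mol too high, which counts as a hit. The path itself closes with a reaction energy that comes to -15.0 kcal/mol between the minima at the two ends of the path, in electronic energy at ωB97M-V/def2-TZVP//B3LYP-D3(BJ)/def2-SVP in the gas phase. The two ends also show a reaction energy that comes to -17.4 kcal/mol between the minima at the two ends of the path, in electronic energy at B3LYP-D3(BJ)/def2-SVP in the gas phase.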